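Take the reaction as drawn and read the groups at its reacting atoms straight off it: `C[C:3](C)([C:1]#[CH:6])[O:2][S@@:4](=O)c1ccc(Br)cc1>>C[C:3](C)=[C:1]=[CH:6][S:4](=O)(c1ccc(Br)cc1)=[O:2]`. The step drawn here, read from left to right, is a [2,3] rearrangement of a propargyl sulfinate to an allenyl sulfone. What sits on C3? You find two methyl groups, the oxygen O2 and the alkyne carbon C1. C1 is triple-bonded to C6, the alkyne end, which carries one hydrogen. And what is bonded to O2? That is the sulfur S4, which bears a second oxygen, doubly bonded and without a label, and a benzene ring with bromine para to the sulfur. In the reactant, S4 is drawn with a defined configuration. Now, which bonds change? C3-O2 breaks, and the new bond C6-S4 forms. C1-C3 rises to a double bond, C6-C1 drops from a triple to a double bond, and O2-S4 rises to a double bond. What does that give you at sulfur? In the product, S4 has four partners: C6, the benzene ring and two doubly bonded oxygens, and no configuration is drawn there. The allene carries the two methyl groups at C3. At the saddle point, the reacting atoms form a ring of five atoms: C6, C1, C3, O2 and S4.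

The level is B3LYP-D3(BJ)/def2-SVP throughout, and the kind of energy is electronic; every structure stays as optimised in the gas phase; a solvent model changes the energy alone; every barrier is taken from the reactant at its lowest located minimum. This step has a barrier of 30.0 kcal/mol in the gas phase and one of 28.4 kcal/mol in a conductor-like polarizable continuum model of acetonitrile, a shift of -1.6 kcal/mol with the change of medium. In the class as counted, 85 steps, a median shift of -1.9 kcal/mol is found, and a span of -3.0 kcal/mol to -1.3 kcal/mol for eight of ten; this step, itself counted, lies within that span. As for a further step of this class, take 1.9 kcal/mol off its barrier in the gas phase to estimate the one in the conductor-like model of acetonitrile, plus or minus 1.1 kcal/mol, the span's greatest distance from the median; the margin takes up the spread of the shift: how near a continuum model comes to a real solvent is another matter; more than half of the median shift is margin here (1.1 kcal/mol of 1.9 kcal/mol): the direction carries to a further step, the size much less so. Carried out on this step, the rule gives 30.0 kcal/mol less 1.9 kcal/mol, that is 28.1 kcal/mol; the barrier computed in the conductor-like model of acetonitrile is 28.4 kcal/mol, and that leaves 0.3 kcal/mol, inside the margin; with nothing taken off the gap would be 1.6 kcal/mol.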